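What sits at the atoms that react in this step, and what changes at each of them?

On the left side, `C=CC[N+:6](=[CH2:2])[O-:1]` carries an allyl group on N6, and its methylene carbon C2 is doubly bonded to N6. Beside it stands `C[C:4](C(F)(F)F)=[CH2:3]`, with a methyl group and a trifluoromethyl group on C4 and a methylene end at C3. On the right side stands `C=CC[N:6]1[CH2:2][C@@:4](C)(C(F)(F)F)[CH2:3][O:1]1`.

As drawn, from left to right, this step is a 1,3-dipolar cycloaddition of a nitrone to an alkene.

In the nitrone, N6 has a formal positive charge and O1, bonded to N6, has a formal negative charge. On the product side there are two new bonds: C2-C4 forms between the methylene carbon of the nitrone and the substituted carbon of the alkene, and O1-C3 forms between the oxygen and the methylene end of the alkene. C2-N6 drops to a single bond, and C4-C3 drops to a single bond. The atoms N6, C2, C4, C3 and O1 make a five-membered ring, closed by the bond between O1 and N6. In the product, N6 and O1 carry no formal charge. C4 has four carbon neighbours: C2, C3 and the carbons of the methyl and trifluoromethyl groups. The product is drawn with one defined configuration at this centre.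

All energies are electronic energies in the gas phase; a reaction energy is the difference between the separate, relaxed molecules of the two sides; both levels are run on one set of geometries, from B3LYP-D3(BJ)/def2-SVP.

From M06-2X/def2-TZVP to ωB97M-V/def2-TZVP this step's reaction energy goes from -34.0 kcal/mol to -35.1 kcal/mol: the reaction energy shifts by -1.1 kcal/mol.

For this class (482 counted steps), the same change of level shifts the reaction energy by -1.6 kcal/mol in the median, by -2.5 kcal/mol to -0.8 kcal/mol in eight of ten; among those counted, this step lies inside that span.

As to a further step of the class, its reaction energy at M06-2X/def2-TZVP less 1.6 kcal/mol stands for the one at ωB97M-V/def2-TZVP, usually to within 0.9 kcal/mol (how far that span reaches from its median); the margin tells how well the one level can stand in for the other in this class, not how accurate either is.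

Worked on this step, -34.0 kcal/mol less 1.6 kcal/mol makes -35.6 kcal/mol; at ωB97M-V/def2-TZVP the calculation gives -35.1 kcal/mol; the difference, 0.5 kcal/mol, is inside the margin.

How often such an estimate holds was counted on some computed cases of the class; for further cases it may hold less often.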